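`C=C/[CH:1]=[N+:8](/C)[O-:3].C/[CH:4]=[CH:5]/C>>C=C[C@H:1]1[N:8](C)[O:3][C@H:5](C)[C@H:4]1C`

`C=C/[CH:1]=[N+:8](/C)[O-:3].C/[CH:4]=[CH:5]/C(F)(F)F>>C=C[C@H:1]1[N:8](C)[O:3][C@H:5](C(F)(F)F)[C@H:4]1C`

The two reactions drawn here belong to one class: read from left to right, each is a 1,3-dipolar cycloaddition of a nitrone to an alkene.

Both the methyl member and the trifluoromethyl member start from the same nitrone, and the same atoms do the work in each. In this nitrone C1 is double-bonded to N8 and bears a vinyl group, N8 carries a methyl group and a formal positive charge, and O3, attached to N8, carries the formal negative charge. The partner is an alkene drawn trans, with its double bond between C4 and C5 and a methyl group on C4. For both members two bonds form: C1-C4 and O3-C5. C1-N8 drops to a single bond, and C4-C5 drops to a single bond. The one change between the members is the group on C5: a methyl group in the methyl member, a trifluoromethyl group in the trifluoromethyl member. That group sits directly on C5, an atom that gains a bond. Each product is an uncharged isoxazolidine, a ring of five atoms running N8, O3, C5, C4, C1, with every group still on its original atom.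

The barriers are given in electronic energy, in the gas phase; the energies at both levels rest on the geometries optimised at B3LYP-D3(BJ)/def2-SVP; gaps of 1.0 kcal/mol or less are left uncalled; a barrier means, for both members, the height above the separated molecules. At B3LYP-D3(BJ)/def2-SVP the barrier is 14.9 kcal/mol for the methyl member and 12.1 kcal/mol for the trifluoromethyl member: the two lie 2.8 kcal/mol apart, and the trifluoromethyl member has the lower barrier. The methyl member's barrier stands at 19.7 kcal/mol and the trifluoromethyl member's at 17.5 kcal/mol at ωB97M-V/def2-TZVP: the trifluoromethyl member has the lower barrier, by 2.2 kcal/mol. Between B3LYP-D3(BJ)/def2-SVP and ωB97M-V/def2-TZVP the two barriers move by +4.8 kcal/mol (the methyl member) and +5.4 kcal/mol (the trifluoromethyl member); the gap between the two, counted as the trifluoromethyl member's barrier less the methyl member's, changes from -2.8 kcal/mol to -2.2 kcal/mol, by 0.6 kcal/mol. For the 340 pairs counted in this class, which 432 reactions make up, barriers move by 5.3 kcal/mol in the median, gaps by 0.6 kcal/mol, each taken without its sign; in eight of ten pairs the gap moves by 1.0 kcal/mol at most; of the 249 pairs whose gap is called at B3LYP-D3(BJ)/def2-SVP, the order at ωB97M-V/def2-TZVP is the same in 214, the reverse in 1 and too close to call in 34; the class's count takes in this pair too. Where a further pair of the class comes in, carry the gap over from B3LYP-D3(BJ)/def2-SVP to ωB97M-V/def2-TZVP unchanged and allow 1.0 kcal/mol, which covers eight cases of ten; a single barrier is another matter: its median move, 5.3 kcal/mol, is at least twice the gap's, 0.6 kcal/mol; the 1.0 kcal/mol comes from the spread of the gaps' moves and says nothing of the error of either level. This pair's own move of the gap, 0.6 kcal/mol, lies within the 1.0 kcal/mol that covers eight cases of ten; the trifluoromethyl member has the lower barrier at B3LYP-D3(BJ)/def2-SVP and at ωB97M-V/def2-TZVP alike: the order holds.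

How often such an estimate holds was counted on some computed cases of the class; for further cases it may hold less often.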